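We write the step on the board, `CC(=O)c1ccc([N+:2]([C-:1](C)[CH:3]=[CH2:7])=[CH2:4])cc1>>CC(=O)c1ccc([N:2]2[C:1](C)=[CH:3][CH2:7][CH2:4]2)cc1`, and we start with the bonds that have to be made and broken. C4-C7 is the bond that forms, and no pair of atoms loses its bond outright. Around it, N2-C4 drops to a single bond, C3-C7 drops to a single bond, and C1-C3 rises to a double bond. On the left, N2 carries the positive charge and C1 the negative one. C1 also bears a methyl group, and N2 bears the aryl ring with the acetyl group at its para position. C4 is the methylene end of the double bond to N2, and C7 is the methylene end of the vinyl group on C1. On the right, N2, C1, C3, C7 and C4 make up a five-membered ring, with the aryl ring still on N2 and the methyl group still on C1.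

As drawn, from left to right, this step is a 1,5-electrocyclisation of a C-vinyl azomethine ylide.

The saddle point and the minima on both sides are optimised at B3LYP-D3(BJ)/def2-SVP, and every other level is a single point on those geometries. So we have two questions for the board. How high is the barrier to closing C4-C7 at each level? And how far does each single point stand from the geometry's own level?

What follows is electronic energy at B3LYP-D3(BJ)/def2-SVP in the gas phase, with each barrier counted from the reactant at its lowest located minimum, wherever nothing else is named.

The calculation at the geometry's own level has a 10.7 kcal/mol barrier in electronic energy above the reactant at its lowest located minimum at B3LYP-D3(BJ)/def2-SVP in the gas phase. The first single point on those structures brings a 9.9 kcal/mol barrier in electronic energy above the reactant at its lowest located minimum at B3LYP/6-31G(d)//B3LYP-D3(BJ)/def2-SVP in the gas phase. We take a different functional name for the second, which brings a 10.5 kcal/mol barrier in electronic energy above the reactant at its lowest located minimum at PBE0-D3(BJ)/def2-TZVP//B3LYP-D3(BJ)/def2-SVP in the gas phase. The third single point brings a 9.6 kcal/mol barrier in electronic energy above the reactant at its lowest located minimum at ωB97M-V/def2-TZVP//B3LYP-D3(BJ)/def2-SVP in the gas phase.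

Now we look at the product end of the path, the ring with its new bond. The geometry's own level has a reaction energy of -43.6 kcal/mol in electronic energy between the reactant and the product, each at its lowest located minimum at B3LYP-D3(BJ)/def2-SVP in the gas phase. Our first single point gives a reaction energy of -45.6 kcal/mol in electronic energy between the reactant and the product, each at its lowest located minimum at B3LYP/6-31G(d)//B3LYP-D3(BJ)/def2-SVP in the gas phase. For the second we write down a reaction energy of -47.0 kcal/mol in electronic energy between the reactant and the product, each at its lowest located minimum at PBE0-D3(BJ)/def2-TZVP//B3LYP-D3(BJ)/def2-SVP in the gas phase. The third gives a reaction energy of -49.1 kcal/mol in electronic energy between the reactant and the product, each at its lowest located minimum at ωB97M-V/def2-TZVP//B3LYP-D3(BJ)/def2-SVP in the gas phase.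

Back at the saddle point, we take the second question, level by level, in the same order. For the first single point, set against B3LYP-D3(BJ)/def2-SVP, B3LYP/6-31G(d)//B3LYP-D3(BJ)/def2-SVP moves the barrier, counted from the reactant at its lowest located minimum, by 0.8 kcal/mol: the two values count as about the same; both barriers are in electronic energy in the gas phase. For the second, set against B3LYP-D3(BJ)/def2-SVP, PBE0-D3(BJ)/def2-TZVP//B3LYP-D3(BJ)/def2-SVP moves the barrier, counted from the reactant at its lowest located minimum, by 0.2 kcal/mol: the two values count as about the same; both barriers are in electronic energy in the gas phase. For the third, set against B3LYP-D3(BJ)/def2-SVP, ωB97M-V/def2-TZVP//B3LYP-D3(BJ)/def2-SVP lowers the barrier, counted from the reactant at its lowest located minimum, by 1.1 kcal/mol; both barriers are in electronic energy in the gas phase.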